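`[H]/N=[CH:7]\C/[C:6](N)=[CH:5]\[CH3:3]`

Student: How high is the barrier for this loss of dihydrogen, and how does the number move when the level of theory changes?

Tutor: Start with the bonds. Two bonds to hydrogen have to go: C7-H7 breaks at the imine carbon, and C3-H3 breaks at the methyl end of the chain. Two bonds have to be made: H7-H3 forms, which is the dihydrogen molecule, and C6-C7 forms between the imine carbon and the carbon that bears the amino group. Write the whole step out and follow the labels: `[H]/N=[CH:7]\C/[C:6](N)=[CH:5]\[CH3:3]>>[H]/N=[C:7]1\C[C:6]1(N)[CH:5]=[CH2:3].[H][H]`. In the reactant `[H]/N=[CH:7]\C/[C:6](N)=[CH:5]\[CH3:3]`, C7 and C6 are already linked through one methylene carbon, so the new bond closes a ring of three carbons in the product `[H]/N=[C:7]1\C[C:6]1(N)[CH:5]=[CH2:3]`. Along the chain the double bond moves as well: C6-C5 drops to a single bond, and C3-C5 rises to a double bond, which leaves a vinyl group on the ring carbon C6. At the saddle point the reacting atoms H3, C3, C5, C6, C7 and H7 form a ring of six atoms.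

The saddle point and the minima on both sides of it were optimised at B3LYP-D3(BJ)/def2-SVP, and every other level here is a single point on those geometries. That leaves several things open. How high is the climb at the level of the geometries? What do the two other levels give for it? What does each give for the reaction energy?

A word on conventions before any energy: what follows is electronic energy at B3LYP-D3(BJ)/def2-SVP in the gas phase wherever nothing else is named, with each barrier counted from the minimum at the reactant end of the path. For the climb, the calculation gives a barrier of 93.5 kcal/mol in electronic energy above the minimum at the reactant end of the path at B3LYP-D3(BJ)/def2-SVP in the gas phase. Next, with the dispersion term left off, the calculation gives a barrier of 95.7 kcal/mol in electronic energy above the minimum at the reactant end of the path at B3LYP/def2-SVP//B3LYP-D3(BJ)/def2-SVP in the gas phase. The third level yields a barrier of 98.9 kcal/mol in electronic energy above the minimum at the reactant end of the path at M06-2X/def2-TZVP//B3LYP-D3(BJ)/def2-SVP in the gas phase.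

Now the reaction energies, in the same order of levels. The calculation gives a reaction energy in electronic energy between the minima at the two ends of the path at B3LYP-D3(BJ)/def2-SVP in the gas phase that comes to 61.0 kcal/mol. Then comes a reaction energy in electronic energy between the minima at the two ends of the path at B3LYP/def2-SVP//B3LYP-D3(BJ)/def2-SVP in the gas phase that comes to 60.3 kcal/mol. The third level yields a reaction energy in electronic energy between the minima at the two ends of the path at M06-2X/def2-TZVP//B3LYP-D3(BJ)/def2-SVP in the gas phase that comes to 59.1 kcal/mol.

Finally the shifts of the barrier against the level of the geometries. According to the calculation, going from B3LYP-D3(BJ)/def2-SVP to B3LYP/def2-SVP//B3LYP-D3(BJ)/def2-SVP, in electronic energy in the gas phase, raises the barrier, counted from the minimum at the reactant end of the path, by 2.2 kcal/mol. In the same way, going from B3LYP-D3(BJ)/def2-SVP to M06-2X/def2-TZVP//B3LYP-D3(BJ)/def2-SVP, in electronic energy in the gas phase, raises the barrier, counted from the minimum at the reactant end of the path, by 5.4 kcal/mol.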